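The bonds to be made and broken are named by the labels of the drawn reaction, `COc1cccc([C:6](=[O:4])[SiH3:9])c1>>COc1cccc([C:6][O:4][SiH3:9])c1`: Si9-O4 forms, Si9-C6 breaks, and C6-O4 drops to a single bond. The step drawn here, read from left to right, is a 1,2-shift of silicon from carbon to oxygen in an acylsilane.

The reactant, `COc1cccc([C:6](=[O:4])[SiH3:9])c1`, is built on a benzene ring with two substituents set meta to each other: a methoxy group and the acylsilane unit. The ring is joined to that unit through C6. As drawn, C6 has three neighbours: a ring carbon, O4 through a double bond, and Si9 through a single bond. O4 is a terminal carbonyl oxygen, bonded to C6 alone. Si9 has four neighbours: C6 and three hydrogens. C6 thus stands between O4 and Si9, and these two atoms share no bond in the reactant. The three hydrogens stand on Si9 on both sides of the arrow. The benzene ring and the methoxy group are drawn alike on both sides, and the bond from C6 to its ring carbon also remains. Both species are drawn neutral, with no formal charge on any atom.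

The product, `COc1cccc([C:6][O:4][SiH3:9])c1`, is a carbene, and what is new in it is the Si9-O4 bond. O4 now bears C6 and Si9. C6 bears the ring carbon and O4, two neighbours as drawn, with a single bond to each. Si9 bears O4 and its three hydrogens.

The geometries come from B3LYP-D3(BJ)/def2-SVP; the barriers, electronic energies in the gas phase, count from the reactant at its lowest located minimum. This step's barrier is 36.3 kcal/mol at B3LYP-D3(BJ)/def2-SVP and 29.5 kcal/mol at ωB97M-V/def2-TZVP: it moves by -6.8 kcal/mol. That move has a median of -7.0 kcal/mol in its class (77 steps computed alike) and runs from -7.7 kcal/mol to -6.7 kcal/mol in eight of ten: this step lies inside that span. What to allow for on a next step of this class computed alike: 0.7 kcal/mol around the barrier at B3LYP-D3(BJ)/def2-SVP with the class's median added, as in eight of ten or more of these steps. On this step itself 36.3 kcal/mol with the median added gives 29.3 kcal/mol, 0.2 kcal/mol from the 29.5 kcal/mol at ωB97M-V/def2-TZVP: within that allowance; with nothing added the two barriers lie 6.8 kcal/mol apart; this step is one of the 77 steps counted.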